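Which groups sit on or next to the reacting atoms in `c1ccc(C/[CH:4]=[S+:9]/[O-:5])cc1.FC(F)(F)[C:6]#[C:8]C(F)(F)F>>FC(F)(F)[C:6]1=[C:8](C(F)(F)F)[O:5][S:9][C@H:4]1Cc1ccccc1`? The step drawn here, read from left to right, is a 1,3-dipolar cycloaddition of a sulfine (a thiocarbonyl oxide) to an alkyne.

Start with the sulfine `[O-:5]/[S+:9]=[CH:4]/Cc1ccccc1`. C4 carries one hydrogen and a benzyl group, whose methylene carbon joins C4 to a phenyl ring. C4 is doubly bonded to S9, and O5 is the other neighbour of S9. The formal charges stand on the sulfur and the oxygen: plus on S9, minus on O5.

What does the alkyne bring? In `FC(F)(F)[C:6]#[C:8]C(F)(F)F`, C6 and C8 are joined by a triple bond, and each of them bears one trifluoromethyl group. Each end carries the same group, and the labels alone tell C6 from C8.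

Which bonds are new? The C4-C6 bond forms at the carbon end of the sulfine, and the O5-C8 bond forms at its oxygen end. Two bonds form and none breaks. At the saddle point the reacting atoms form a ring of five atoms: C4, C6, C8, O5 and S9.

Which drawn bonds change their order? C4-S9 drops to a single bond, and C6-C8 drops from a triple to a double bond.

What is new in the product `FC(F)(F)[C:8]1=[C:6](C(F)(F)F)[C@H:4](Cc2ccccc2)[S:9][O:5]1`? It holds a five-membered ring, and the formal charges on S9 and O5 are gone. C4 is now a stereocentre, drawn with one configuration and bearing hydrogen, the benzyl group, S9 and C6. O5 now bridges S9 and C8.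

The geometries come from B3LYP-D3(BJ)/def2-SVP; the barriers, electronic energies in the gas phase, count from the separated molecules. This step's barrier is 2.1 kcal/mol at B3LYP-D3(BJ)/def2-SVP and 12.3 kcal/mol at ωB97M-V/def2-TZVP: it moves by +10.2 kcal/mol. For that change the class's median is +10.6 kcal/mol over 511 steps computed alike; eight of ten lie between +9.5 kcal/mol and +11.7 kcal/mol; this step lies inside that span. For a next step of this class computed alike: add the class's median to the barrier at B3LYP-D3(BJ)/def2-SVP and allow for 1.1 kcal/mol: so near the sum came to the barrier at ωB97M-V/def2-TZVP in eight of ten or more of these steps. Held against this step: the sum, 12.7 kcal/mol, lies 0.4 kcal/mol from the barrier at ωB97M-V/def2-TZVP, 12.3 kcal/mol: inside the allowance.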